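For the step drawn below, how high is the barrier, and how far does that figure vary for one and the same saddle point?

The groups on the reacting atoms can be read off the drawn reaction, `COC(=O)c1cccc([C:9]#[N+:6][S-:4])c1.[CH:8]#[CH:1]>>COC(=O)c1cccc(-[c:9]2[n:6][s:4][cH:1][cH:8]2)c1`. C9 carries a phenyl ring, and that ring bears a methyl ester group meta to C9. N6 stands next to C9, holds the formal positive charge and has no substituent. S4 closes the chain, bonded to N6 alone, and holds the formal negative charge. The other partner is acetylene: C8 and C1 each carry one hydrogen and are bonded to each other. The chain ends in C9 and S4, the alkyne offers C8 and C1, and joining them end to end closes a ring.

Two bonds form in the same step: C9-C8 joins the carbon end of the chain to the alkyne, and S4-C1 joins the sulfur end to the other alkyne carbon. Each alkyne carbon keeps its hydrogen and takes on one new neighbour, C8 the carbon C9 and C1 the sulfur S4. C9-N6 is drawn as a triple bond in the reactant and as a ring bond in the product, and C8-C1 is drawn the same way. The bond between nitrogen and sulfur stays in place as drawn. The chain brings three ring atoms and the alkyne brings two, so the product is an isothiazole: a five-membered ring of three carbons, one nitrogen and one sulfur, with nitrogen and sulfur adjacent. The phenyl ring and the ester group stay outside the bonds that change.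

What the drawing leaves open is the height of the saddle point on the way to this ring.

Each number in a solvent rests on single points at the gas-phase geometries, in electronic energy at B3LYP-D3(BJ)/def2-SVP, and is set against the gas phase; the barrier is counted from the complex of the two partners; up to 0.5 kcal/mol counts as about the same. For this step, the calculation arrives at a barrier of 13.7 kcal/mol in the gas phase. The conductor-like model lowers the barrier by 0.5 kcal/mol in acetonitrile and lowers it by 0.3 kcal/mol in toluene: both count as about the same as in the gas phase. SMD lowers the barrier by 0.9 kcal/mol in acetonitrile and lowers it by 0.3 kcal/mol in toluene: the second counts as about the same as in the gas phase. The conductor-like model and SMD lie within 0.5 kcal/mol of each other in the barrier, for each solvent. By charge is meant the IAO charge. The labelled atoms are, as drawn, C9, N6 and S4 of the chain and C8 and C1 of acetylene; C9-C8 and S4-C1 form at them, while C9-N6 and C8-C1, drawn as triple bonds in the reactants, are ring bonds in the product. At the transition state the labelled atoms bear about as much charge, signs aside, as at the reactant end of the path. Take 100 steps computed alike whose labelled atoms bear about as much charge, signs aside, at the transition state: acetonitrile in the conductor-like model lowers the barrier in 48 of them, leaves it about the same in 35 and raises it in 17; this step is among the 35 with about the same barrier; in SMD acetonitrile lowers this step's barrier.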